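A methyl group stands beside the bond between the rings on each side in both compounds discussed here, and each fused ring system also presents a bare ring nitrogen at that bond. The first compound is `C(N1CC[C@@H](C1)Nc1c2c([n:1]([c:5]([n:7]2)-[c:6]2[c:4]([CH3:3])n(CC)c[cH:2]2)C)ncn1)(=O)CC`, molecule A: a purine whose six-membered ring carries an amino link to a saturated five-membered ring with a propanoyl group on its nitrogen, and whose five-membered ring carries a pyrrole with an ethyl group on its nitrogen. The second compound is `c1(C(CC)CC)n2c([n:12][c:10](-[c:13]3[c:16](cc(OC)c[cH:11]3)[CH3:9])[c:14](c2)[CH3:8])c(n1)C`, molecule B: a fused pair of a five-membered and a six-membered ring, with a carbon bearing two ethyl groups on the five-membered ring, and on the six-membered ring a benzene ring with a methoxy group opposite its point of attachment. Each shows a turn about the bond that joins two aromatic rings, through the flat form. At the moving part the drawings differ in ring size: C6-C5 joins a pair of five-membered rings, and C13-C10 joins a pair of six-membered rings. OrbMol v2 (a neural network potential) yielded both energies and geometries. Take the pair of five-membered rings first. Next to the axis of molecule A, N1 bears a methyl group, N7 is bare, C4 bears a methyl group and C2 bears a hydrogen. Carrying the turn through the plane brings each of these neighbours opposite one on the other ring. In the flat form of molecule A C4 lines up with N7, and C2 with N1. The twist of one ring against the other of molecule A is about 35° in the first minimum, 0° at the saddle point and about 35° in the second minimum. The methyl hydrogens on C4 are the atoms to watch during that passage. Where C4 of molecule A passes N7, H3···N7 closes to 2.25 Å at the saddle point. What does the passage cost? The scale is gas-phase electronic energy, from the starting form. The turn of this compound runs over a saddle point 1.2 kcal/mol above the start for molecule A. One starting conformer of each molecule was followed. The end of molecule A lies at 0.1 kcal/mol against the start, which counts as level. The potential was built to copy ωB97M-V/def2-TZVPD. The pair of six-membered rings is read in the same order. Around C13-C10 of molecule B, C14 bears a methyl group, N12 is bare, C16 bears a methyl group and C11 bears a hydrogen. Here too the turn sets each neighbour opposite one across the bond. In the flat form of molecule B C16 lines up with N12, and C11 with C14. In the first minimum the angle between the two ring planes of molecule B is about 65°, at the transition state 0°, in the second minimum about 65°. The dihedral angle C16-C13-C10-C14 of molecule B is 180° at the saddle point. Both meeting places can be read from the methyl hydrogens. At the saddle point, where C16 of molecule B meets N12, H9···N12 is down to 2.46 Å, and where C11 of molecule B passes C14, H11···H8 closes to 1.96 Å at the transition state. The frame around the axis can be read as well. C13-C10 of molecule B is 1.49 Å in the first minimum, 1.50 Å at the saddle point and 1.49 Å in the second minimum. The angle C13-C10-N12 of molecule B reads 115° in the transition state, against 117° in the first minimum and 117° in the second minimum. The turn here meets a barrier of 8.7 kcal/mol for molecule B. The end minus the start of molecule B is 0.0 kcal/mol, too little to call one the lower. One way over the top was found in each molecule, and others may exist. The ethyl, propanoyl and methoxy groups stay in place along each path. These molecules differ in more than the groups beside the axis. Set side by side, the pair can now be compared in a single figure. The barrier of molecule B is 7.5 kcal/mol higher than that of molecule A.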